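`CCS[C:6]([O:5][CH2:3][CH:9]=[CH2:1])=[S:4]`

S4-C1 has to be made and O5-C3 has to be broken to get across `CCS[C:6]([O:5][CH2:3][CH:9]=[CH2:1])=[S:4]>>CCS[C:6](=[O:5])[S:4][CH2:1][CH:9]=[CH2:3]`. On the left the allyl chain hangs on O5 through C3, and C1 is the free alkene end. On the right the chain hangs on S4 through C1, and C3 is the free alkene end. The rest of the bookkeeping is in the drawing too: C6-O5 rises to a double bond, S4-C6 drops to a single bond, C3-C9 rises to a double bond, and C9-C1 drops to a single bond. The step drawn here, read from left to right, is a concerted [3,3] rearrangement of an O-allylic thiono compound to the S-allylic thiolo compound. At the saddle point the reacting atoms form a ring of six atoms, laid out as a boat.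

For someone planning this reaction, the questions are plain. How high is the saddle point above the starting material? How far does that figure move when the method changes? What does a solvent do to it? And where does the step end up?

What follows is electronic energy at ωB97M-V/def2-TZVP on geometries from B3LYP-D3(BJ)/def2-SVP in the gas phase wherever nothing else is named, with each barrier counted from the reactant at its lowest located minimum. The calculation puts the saddle point at a barrier of 31.2 kcal/mol in electronic energy above the reactant at its lowest located minimum at ωB97M-V/def2-TZVP//B3LYP-D3(BJ)/def2-SVP in the gas phase.

Now the same saddle point through other methods. On the geometries optimised at B3LYP-D3(BJ)/def2-SVP, the saddle point's and those of the minima on both sides, the barrier in electronic energy above the reactant at its lowest located minimum in the gas phase comes to 25.9 kcal/mol at B3LYP-D3(BJ)/def2-SVP, 24.8 kcal/mol at B3LYP-D3(BJ)/6-31G(d), 29.9 kcal/mol at ωB97X-D/6-311+G(d,p) and 31.2 kcal/mol at ωB97M-V/def2-TZVP. Take one swap of method on its own: going from B3LYP-D3(BJ)/def2-SVP to B3LYP-D3(BJ)/6-31G(d)//B3LYP-D3(BJ)/def2-SVP, in electronic energy in the gas phase, lowers the barrier, counted from the reactant at its lowest located minimum, by 1.1 kcal/mol. A second swap goes like this: going from B3LYP-D3(BJ)/def2-SVP to ωB97X-D/6-311+G(d,p)//B3LYP-D3(BJ)/def2-SVP, in electronic energy in the gas phase, raises the barrier, counted from the reactant at its lowest located minimum, by 4.0 kcal/mol.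

What happens to the barrier once a solvent surrounds the molecule? The first solvent gets two continuum treatments. In one of them, going from the gas phase to a conductor-like polarizable continuum model of acetonitrile at B3LYP-D3(BJ)/def2-SVP, in electronic energy, lowers the barrier, counted from the reactant at its lowest located minimum, by 1.8 kcal/mol. In the other, going from the gas phase to the SMD (solvation model based on density) continuum model of acetonitrile at B3LYP-D3(BJ)/def2-SVP, in electronic energy, lowers the barrier, counted from the reactant at its lowest located minimum, by 2.0 kcal/mol. The second solvent gets the same two treatments. With the first of these, going from the gas phase to a conductor-like polarizable continuum model of toluene at B3LYP-D3(BJ)/def2-SVP, in electronic energy, moves the barrier, counted from the reactant at its lowest located minimum, by 1.0 kcal/mol, which counts as about the same. With the second, going from the gas phase to the SMD (solvation model based on density) continuum model of toluene at B3LYP-D3(BJ)/def2-SVP, in electronic energy, lowers the barrier, counted from the reactant at its lowest located minimum, by 1.1 kcal/mol.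

Where does the step lead? The path closes with a -12.1 kcal/mol reaction energy in electronic energy between the minima at the two ends of the path at ωB97M-V/def2-TZVP//B3LYP-D3(BJ)/def2-SVP in the gas phase. The geometry's own method gives a -10.7 kcal/mol reaction energy in electronic energy between the minima at the two ends of the path at B3LYP-D3(BJ)/def2-SVP in the gas phase.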